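Start with what sits where. In `c1ccc([C:6]([CH:3]=[C:1]=[O:8])=[O:4])cc1` a phenyl ring sits on C6, and C6 also carries the carbonyl oxygen O4. From C6 the chain runs to C3, which bears one hydrogen, and on to the ketene carbon C1, which carries O8. In `CS[C:5]#[CH:7]` a methylthio group sits on C5 at one end of the triple bond, and C7 at the other end bears a hydrogen. The product as drawn is `CS[c:5]1[c:1](=[O:8])[cH:3][c:6](-c2ccccc2)[o:4][cH:7]1`. Two bonds form, O4-C7 and C1-C5. O4 ends up in the ring, and O8 stays on C1 as the ring carbonyl. As drawn, C6-C3 rises to a double bond, O4-C6 drops to a single bond, C3-C1 drops to a single bond, and C5-C7 drops from a triple to a double bond.

As drawn, from left to right, this step is a [4+2] cycloaddition of an alpha-oxoketene with an alkyne to a 4H-pyran-4-one.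

Someone holding only these drawings would start from the ketene. The forecaster reasoned that C1 was the most electrophilic site in the four-atom unit. It expected the sulfur lone pair to donate into the triple bond. Attack on C1 should lead the motion, so C1-C5 should change before O4-C7. The forecaster judged that charge separation would get little stabilisation with C5 bonding to C1, so the path should stay in one stage with a single transition state. It also expected a central transition state. The forecaster reasoned that a reactive ketene and an activated alkyne would decide the height of the barrier, and it guessed a figure for that height.

Now to the calculation. What follows is electronic energy at B3LYP-D3(BJ)/def2-SVP in the gas phase wherever nothing else is named, with each barrier counted from the complex of the two partners. The charges are IAO charges and the bond orders are of Wiberg's kind, in the IAO basis.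

Where does the transition state lie? The transition state comes at 37% of the stretch of the path in which the bonds change. The blind forecast that the transition state would be central does not hold: judged by how far the bond changes have come at the transition state, 25% on average (under 40% early, over 60% late), the transition state is early; the per cent of the stretch says where it lies on the way, which is another measure.

How high is that transition state? The calculation gives a 26.6 kcal/mol barrier in electronic energy above the complex of the two partners at ωB97M-V/def2-TZVP//B3LYP-D3(BJ)/def2-SVP in the gas phase. Alongside it stands a 20.4 kcal/mol barrier in electronic energy above the complex of the two partners at B3LYP-D3(BJ)/def2-SVP in the gas phase. The blind forecast of 15.0 kcal/mol for the barrier in electronic energy above the complex of the two partners at B3LYP-D3(BJ)/def2-SVP in the gas phase was 5.4 kcal/mol too low.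

Do O4-C7 and C1-C5 change one after the other? The blind forecast that C1-C5 would change before O4-C7 along the path stays open: the calculation does not settle it. On the shape of the path, the forecast that the path would run in one stage holds: along the path the bonds change in one stage.

Now look at the atoms O4 and C7, and at C1 and C5: at 49% of the stretch of the path in which the bonds change the electronic energy at B3LYP-D3(BJ)/def2-SVP in the gas phase is 18.2 kcal/mol above the complex of the two partners, with O4-C7 at 1.98 Å (bond order 0.41), C1-C5 at 2.02 Å (0.45). Then the same four atoms again: at 98% of that stretch the energy is -31.2 kcal/mol, with O4-C7 at 1.45 Å (bond order 1.01), C1-C5 at 1.53 Å (0.98).

At 98% of that stretch the path is not yet at its end: the energy there lies 26.9 kcal/mol above the minimum at the product end of the path. The step has a reaction energy in electronic energy between the minima at the two ends of the path at B3LYP-D3(BJ)/def2-SVP in the gas phase that comes to -58.1 kcal/mol.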